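The bonds to be made in `C/[N:4]=[N+:8](\C)[N-:2]C1CC1.C1C[CH:7]=[CH:1]O1>>C[N:4]1[N:8](C)[N:2](C2CC2)[C@@H:7]2CCO[C@H:1]12` are N4-C1 and N2-C7. No bond has to break as drawn: N4-N8 drops to a single bond, and C1-C7 drops to a single bond.

The left-hand partner is a chain of three nitrogens. N4 carries a methyl group and is double-bonded to N8. N8 carries another methyl group and the formal plus charge. N2 carries a cyclopropyl group and the formal minus charge, and it is singly bonded to N8. The two ends of the chain are N4 and N2.

The right-hand partner is a five-membered ring holding one oxygen, with its one double bond between C1 and C7. C1 is bonded directly to the ring oxygen, while C7 is bonded to a ring methylene group. Each of these two carbons carries one hydrogen. So the two carbons have different neighbours, and the drawing tells which end goes where: N4, the end with the methyl group, is joined to C1, next to the oxygen, and N2, the end with the cyclopropyl group, is joined to C7.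

Now walk round the product. C1 is bonded to N4, N4 to N8, N8 to N2, N2 to C7 and C7 back to C1, so a new five-membered ring closes. It holds three nitrogens in a row and two carbons, and it shares C1 and C7 with the oxygen ring, which stays in place. The cyclopropyl group is drawn unchanged on N2. Both formal charges are gone in the product, and each of the three nitrogens has three single bonds.

The calculation treats all this as one step with one transition state. At that transition state the reacting atoms form a ring of five atoms, and its shape is endo. How high is it?

No structure was relaxed in a solvent: each number there rests on single points at the gas-phase geometries and is set against the gas phase; energies are electronic, at B3LYP-D3(BJ)/def2-SVP, the barrier counted from the complex of the two partners; 0.5 kcal/mol or less counts as about the same. The calculation gives this step a barrier of 22.4 kcal/mol in the gas phase. The conductor-like model raises the barrier by 1.3 kcal/mol in acetonitrile and raises it by 0.7 kcal/mol in toluene. SMD raises the barrier by 1.1 kcal/mol in acetonitrile and raises it by 0.1 kcal/mol in toluene: the second counts as about the same as in the gas phase. The two continuum models part most for toluene: SMD gives a barrier 0.6 kcal/mol lower than the conductor-like model. Charges are IAO charges. The labelled atoms are N4, N8 and N2 of the nitrogen chain and C1 and C7 of the double bond, where N4-C1 and N2-C7 form and N4-N8 and C1-C7 drop to single bonds. Signs aside, the labelled atoms bear 0.30 e less charge at the transition state than at the reactant end of the path. Of every 100 steps computed alike whose labelled atoms bear over 0.10 e less charge, signs aside, at the transition state, acetonitrile in the conductor-like model lowers the barrier in 31, leaves it about the same in 35 and raises it in 34: this step is one of the 34 with the higher barrier; in SMD acetonitrile raises this step's barrier.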